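The reactant end of the path holds the two partners, `C=CC#[N+][O-]` and `COCC(C)=S`, and the step that joins them is drawn as `C=C[C:1]#[N+:2][O-:8].COC[C:9](C)=[S:5]>>C=C[C:1]1=[N:2][O:8][C@:9](C)(COC)[S:5]1`. The step drawn here, read from left to right, is a 1,3-dipolar cycloaddition of a nitrile oxide to a thiocarbonyl group.

In the nitrile oxide, C1 carries the vinyl group and is triple-bonded to N2; N2 bears a formal positive charge and is joined to O8, which bears a formal negative charge. In the thiocarbonyl partner, C9 is double-bonded to S5 and carries a methyl group and a methoxymethyl group. C1, N2 and O8 come from the nitrile oxide, C9 and S5 from the thiocarbonyl partner. Comparing the two sides of the drawing, two bonds form: C1-S5, which joins the nitrile carbon to sulfur, and O8-C9, which joins the oxygen to the thiocarbonyl carbon. C1-N2 drops to a double bond, and S5-C9 drops to a single bond. The product, `C=C[C:1]1=[N:2][O:8][C@:9](C)(COC)[S:5]1`, is drawn with a ring of five atoms. The vinyl group stays on C1 and stands outside that ring, and the methyl and methoxymethyl groups stay on C9, which is now bonded to both O8 and S5. In the drawing of the product, N2 and O8 carry no formal charge.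

For the path itself, two conventions apply. Energies are given in electronic energy at B3LYP-D3(BJ)/def2-SVP in the gas phase, unless something else is named, and a barrier is counted from the complex of the two partners. By bond order is meant the Wiberg bond order in the IAO basis, by charge the IAO charge. The path runs in one stage.

Where does the transition state lie? The transition state lies at 35% of the stretch of the path in which the bonds change. How far have the bond changes come at that place? Judged by how far the bond changes have come at the transition state, 24% on average (under 40% early, over 60% late), the transition state is early; the per cent of the stretch says where it lies on the way, which is another measure. How high does the energy stand there, and how long are C1-S5 and O8-C9? 35% into the stretch of the path in which the bonds change, the electronic energy at B3LYP-D3(BJ)/def2-SVP in the gas phase stands at 8.0 kcal/mol above the complex of the two partners; C1-S5 is 2.49 Å long (bond order 0.25), O8-C9 is 2.31 Å long (0.21). The climb on this path carries a barrier in electronic energy above the complex of the two partners at B3LYP-D3(BJ)/def2-SVP in the gas phase that comes to 8.0 kcal/mol; next to it stands a barrier in electronic energy above the complex of the two partners at ωB97M-V/def2-TZVP//B3LYP-D3(BJ)/def2-SVP in the gas phase that comes to 9.6 kcal/mol.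

What do C1-S5 and O8-C9 look like on the product side of the transition state? 75% into the stretch of the path in which the bonds change, the electronic energy at B3LYP-D3(BJ)/def2-SVP in the gas phase stands at 9.4 kcal/mol below the complex of the two partners; C1-S5 is 2.05 Å long (bond order 0.80), O8-C9 is 1.85 Å long (0.63). At 75% of that stretch the path is not yet at its end: the energy there lies 23.0 kcal/mol above the minimum at the product end of the path. The step has a reaction energy in electronic energy between the minima at the two ends of the path at B3LYP-D3(BJ)/def2-SVP in the gas phase that comes to -32.4 kcal/mol. On the same geometries the more reliable ωB97M-V/def2-TZVP gives this step a reaction energy of -41.8 kcal/mol.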